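Let us put the molecule on the board and start with what sits around the reacting atoms: `O=[S:2]1(=O)[CH2:3][CH:1]=[CH:6][C@H:5]1Cl`. We have a five-membered ring. S2 stands in it with its two oxygens. On one side of S2 we find C3, a methylene carbon with two hydrogens; on the other side we find C5, which carries one hydrogen and the chlorine. Between these two carbons lie C1 and C6, joined by the ring's double bond, and each of them has one hydrogen. C5 is the one ring carbon with a group other than hydrogen on it.

What has to happen? Sulfur dioxide has to leave. C3-S2 breaks and C5-S2 breaks in the same step. C3-C1 rises to a double bond, C6-C5 rises to a double bond, and C1-C6 drops to a single bond. So the ring opens to a chain of four carbons with the chlorine on its end. We write the whole change for the Z-alkene path as `O=[S:2]1(=O)[CH2:3][CH:1]=[CH:6][C@H:5]1Cl>>O=[S:2]=O.Cl/[CH:5]=[CH:6]\[CH:1]=[CH2:3]`.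

Where, then, is the fork? The list of bonds is one list for both paths. The paths go by the geometry of the new double bond at C5: the Z-alkene path ends in `C=C/C=C\Cl` and the E-alkene path ends in `C=C/C=C/Cl`, each beside sulfur dioxide.

The forecaster pictured the ring ends C3 and C5 turning during the loss of sulfur dioxide. The forecaster reasoned that the hydrogens on C3 would leave the alkene geometry to C5 alone. The forecaster argued that a large chlorine turning inward would press toward the inner hydrogen on C3. It reasoned that the lone pairs of that chlorine would also meet the developing pi system and the breaking sigma bond. The forecaster thought that a chlorine turning outward would point into empty space and leave the inside place to hydrogen. The forecaster expected that the E-alkene path would have the lower barrier. The forecaster reasoned that the two paths would differ only in the sense of turning at one centre, and that the gap would stay within what that single difference could bring.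

Barriers are counted from the reactant at its lowest located minimum; unless something else is named they are given in electronic energy, in the gas phase, at ωB97M-V/def2-TZVP//B3LYP-D3(BJ)/def2-SVP. As to the ordering of the two barriers, the blind forecast that the E-alkene path would have the lower barrier holds: the barrier in electronic energy above the reactant at its lowest located minimum at ωB97M-V/def2-TZVP//B3LYP-D3(BJ)/def2-SVP in the gas phase on the Z-alkene path, 35.0 kcal/mol, is higher than that on the E-alkene path, 30.3 kcal/mol. The blind forecast of 2.5 kcal/mol for the gap by which the E-alkene path would lie below the other, both barriers taken in electronic energy above the reactant at its lowest located minimum at ωB97M-V/def2-TZVP//B3LYP-D3(BJ)/def2-SVP in the gas phase, came out 2.2 kcal/mol too small.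

The E-alkene path is favoured over the Z-alkene path, of the paths computed. As one figure, the barrier in electronic energy above the reactant at its lowest located minimum at ωB97M-V/def2-TZVP//B3LYP-D3(BJ)/def2-SVP in the gas phase of the E-alkene path lies 4.7 kcal/mol below that of the Z-alkene path.

Now we look at the far side of the step, the separated molecules. The reaction energy in electronic energy between the separate, relaxed molecules of the two sides at ωB97M-V/def2-TZVP//B3LYP-D3(BJ)/def2-SVP in the gas phase on the Z-alkene path, 11.5 kcal/mol, and that on the E-alkene path, 11.8 kcal/mol, are about the same.

Next we go to the saddle points themselves, and we need a measure for the bonds in motion. By bond order is meant the Wiberg bond order in the IAO basis, at B3LYP-D3(BJ)/def2-SVP. As for where the saddle points sit along the path, the transition state is central in both paths. The two paths are about the same in the mean share of their change in bond order that the two breaking bonds have made and the share of its change in bond order that C5-S2 has made, all at the transition state. The difference lies at the methylene end: the share of its change in bond order that C3-S2 has made at the E-alkene transition state, 43%, is smaller than that at the Z-alkene transition state, 52%. A last measure of the two saddle points is their synchronicity. The synchronicity at the E-alkene transition state, 0.84, is smaller than that at the Z-alkene transition state, 0.95.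

One pair of barriers remains for the board, taken with the functional of the geometries: the barrier in electronic energy above the reactant at its lowest located minimum at B3LYP-D3(BJ)/def2-SVP in the gas phase on the Z-alkene path, 20.1 kcal/mol, is higher than that on the E-alkene path, 16.6 kcal/mol.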